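The ring of atoms in which the bonds change belongs to the step `C=[CH:7][NH:2][CH:3]=[O:6]>>[H]/[N:2]=[CH:3]/[O:6][CH:7]=C`: at the saddle point the reacting atoms N2, C3, O6 and C7 form a ring of four atoms. What can be read off the drawing before any calculation? On the left, C7 is bonded to N2, and O6 sits on C3 through a double bond. On the right, C7 is bonded to O6, and N2 keeps its hydrogen. C7-O6 is a new bond and N2-C7 breaks. N2-C3 rises to a double bond and C3-O6 drops to a single bond.

Where do the structures behind the energies come from? The saddle point and the minima on both sides were optimised at B3LYP-D3(BJ)/def2-SVP, and every other level named below is a single point on those geometries. That leaves three questions. How high is the barrier at the geometries' own level? What is the reaction energy there? How far does each number differ at the other levels?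

Every height needs a zero: barriers are counted from the minimum at the reactant end of the path; unless something else is named they are given in electronic energy, in the gas phase, at B3LYP-D3(BJ)/def2-SVP. For the climb to the saddle point, the calculation finds a barrier in electronic energy above the minimum at the reactant end of the path at B3LYP-D3(BJ)/def2-SVP in the gas phase that comes to 69.7 kcal/mol. Between the two ends of the step it has a 20.4 kcal/mol reaction energy in electronic energy between the minima at the two ends of the path at B3LYP-D3(BJ)/def2-SVP in the gas phase.

Now the single points, one after another. On those same geometries the first brings a barrier in electronic energy above the minimum at the reactant end of the path at B3LYP/def2-SVP//B3LYP-D3(BJ)/def2-SVP in the gas phase that comes to 69.4 kcal/mol. For the two ends it brings a 19.7 kcal/mol reaction energy in electronic energy between the minima at the two ends of the path at B3LYP/def2-SVP//B3LYP-D3(BJ)/def2-SVP in the gas phase. And the dispersion term? At B3LYP-D3(BJ)/def2-SVP, in electronic energy, the D3(BJ) dispersion term moves the barrier, counted from the minimum at the reactant end of the path, by 0.3 kcal/mol, which counts as about the same.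

A further single point comes next. On the same geometries it yields a barrier in electronic energy above the minimum at the reactant end of the path at M06-2X/def2-TZVP//B3LYP-D3(BJ)/def2-SVP in the gas phase that comes to 69.0 kcal/mol. For the two ends it yields a 16.6 kcal/mol reaction energy in electronic energy between the minima at the two ends of the path at M06-2X/def2-TZVP//B3LYP-D3(BJ)/def2-SVP in the gas phase. How does that barrier stand against the geometries' own level? In electronic energy in the gas phase, the change from B3LYP-D3(BJ)/def2-SVP to M06-2X/def2-TZVP//B3LYP-D3(BJ)/def2-SVP moves the barrier, counted from the minimum at the reactant end of the path, by 0.7 kcal/mol, which counts as about the same.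

The same questions go to the last single point. On those geometries it comes out with a barrier in electronic energy above the minimum at the reactant end of the path at ωB97M-V/def2-TZVP//B3LYP-D3(BJ)/def2-SVP in the gas phase that comes to 66.4 kcal/mol. The two ends of the step stand apart by a 17.3 kcal/mol reaction energy in electronic energy between the minima at the two ends of the path at ωB97M-V/def2-TZVP//B3LYP-D3(BJ)/def2-SVP in the gas phase. And against the geometries' own level? In electronic energy in the gas phase, the change from B3LYP-D3(BJ)/def2-SVP to ωB97M-V/def2-TZVP//B3LYP-D3(BJ)/def2-SVP lowers the barrier, counted from the minimum at the reactant end of the path, by 3.2 kcal/mol.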